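The bonds to be made and broken can be read from the reaction as drawn: `[N-:6]=[N+:7]=[O:8].CC(=O)N(C)C[C:3]#[CH:2]>>CC(=O)N(C)C[c:3]1[o:8][n:7][n:6][cH:2]1`. As drawn, from left to right, this step is a 1,3-dipolar cycloaddition of nitrous oxide to an alkyne. Two bonds have to be made, O8-C3 and N6-C2, and no atom has to leave its partner outright. On the left stands nitrous oxide, a chain of three atoms in the order N6, N7, O8. It is drawn with a negative charge on the end nitrogen N6, a positive charge on the middle nitrogen N7, and a double bond on each side of N7. Its partner is a terminal alkyne with a triple bond between C2 and C3. C2 carries one hydrogen. C3 carries a methylene group, and this leads to an amide nitrogen that also bears a methyl group and an acetyl group. On the right stands a single molecule with a ring of five atoms, running C3, O8, N7, N6, C2 and back to C3, and it carries no formal charges. O8-N7 drops to a single bond, and O8 now links N7 to C3. The triple bond of the alkyne is gone, and its two carbons are now neighbours in the ring.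
Electronic energies in the gas phase are used throughout; the two levels differ in how the energy is computed, not in the structures: the geometries are those of B3LYP-D3(BJ)/def2-SVP; reaction energies are differences between the separate, relaxed molecules of the two sides. At M06-2X/def2-TZVP this step's reaction energy is -44.6 kcal/mol; at ωB97M-V/def2-TZVP it is -47.9 kcal/mol; that is a shift of -3.3 kcal/mol. Within the class, over 119 counted steps, the shift has its median at -3.3 kcal/mol; -3.9 kcal/mol to -3.0 kcal/mol holds eight of ten; among those counted, this step lies inside that span. As to a further step of the class, its reaction energy at M06-2X/def2-TZVP less 3.3 kcal/mol stands for the one at ωB97M-V/def2-TZVP, with a margin of 0.6 kcal/mol, that span's farthest reach from its median; the margin tells how well the one level can stand in for the other in this class, not how accurate either is. Worked on this step, -44.6 kcal/mol less 3.3 kcal/mol makes -47.9 kcal/mol: the value at ωB97M-V/def2-TZVP, to the tenth; if the 3.3 kcal/mol is left out, the gap comes to 3.3 kcal/mol.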